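`Clc1ccc(CC[S@H+:4][SiH2-:9])cc1`

As drawn, S4 carries three groups: the hydrogen H4, the silicon Si9 and a chain of two methylene units that ends on a benzene ring with a chlorine opposite the chain. S4 bears a positive formal charge. Si9 bears a negative formal charge and two hydrogens of its own. Neither the ring nor the chlorine touches a bond that changes. The step as drawn is `Clc1ccc(CC[S@H+:4][SiH2-:9])cc1>>Clc1ccc(CC[S:4][SiH3:9])cc1`.

The step drawn here, read from left to right, is a shift of a hydrogen from sulfur to silicon in the Lewis adduct of a silylene with a single thiol molecule, the second half of the insertion into the S-H bond, computed in the gas phase.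

Which bonds change? The S4-H4 bond breaks and the Si9-H4 bond forms. S4 and Si9 stay bonded on both sides of the arrow. Silicon then holds three hydrogens, sulfur holds none, and both formal charges are gone.

How high is the saddle point between these two structures? A height needs a convention before it means anything. Here, unless something else is named, an energy here is an electronic energy at ωB97M-V/def2-TZVP on geometries from B3LYP-D3(BJ)/def2-SVP in the gas phase and a barrier is counted from the reactant at its lowest located minimum. With that settled, the step passes over a 19.6 kcal/mol barrier in electronic energy above the reactant at its lowest located minimum at ωB97M-V/def2-TZVP//B3LYP-D3(BJ)/def2-SVP in the gas phase.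

Is that the only number this saddle point can carry? The structures can stay fixed while the energy is evaluated anew. One set of structures, the saddle point and the minima on both sides as optimised at B3LYP-D3(BJ)/def2-SVP, gives a barrier in electronic energy above the reactant at its lowest located minimum in the gas phase of 14.8 kcal/mol at B3LYP-D3(BJ)/def2-SVP, 17.1 kcal/mol at B3LYP-D3(BJ)/6-31G(d), 14.7 kcal/mol at PBE0-D3(BJ)/def2-SVP, 18.7 kcal/mol at ωB97X-D/def2-TZVP and 19.6 kcal/mol at ωB97M-V/def2-TZVP.

How far does each of three of these levels move the barrier from the value on the level that optimised the structures? Three comparisons settle it, taken one at a time. In the first, set against B3LYP-D3(BJ)/def2-SVP, B3LYP-D3(BJ)/6-31G(d)//B3LYP-D3(BJ)/def2-SVP raises the barrier, counted from the reactant at its lowest located minimum, by 2.3 kcal/mol; both barriers are in electronic energy in the gas phase. In the second, set against B3LYP-D3(BJ)/def2-SVP, PBE0-D3(BJ)/def2-SVP//B3LYP-D3(BJ)/def2-SVP moves the barrier, counted from the reactant at its lowest located minimum, by 0.1 kcal/mol: the two values count as about the same; both barriers are in electronic energy in the gas phase. In the third, set against B3LYP-D3(BJ)/def2-SVP, ωB97X-D/def2-TZVP//B3LYP-D3(BJ)/def2-SVP raises the barrier, counted from the reactant at its lowest located minimum, by 3.9 kcal/mol; both barriers are in electronic energy in the gas phase.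

Where does the step lead? It ends at `[SiH3:9][S:4]CCc1ccc(Cl)cc1`, with the former H4 on Si9. The step has a reaction energy that comes to -46.5 kcal/mol in electronic energy between the minima at the two ends of the path at B3LYP-D3(BJ)/def2-SVP in the gas phase. The path shows a reaction energy that comes to -47.6 kcal/mol in electronic energy between the minima at the two ends of the path at ωB97M-V/def2-TZVP//B3LYP-D3(BJ)/def2-SVP in the gas phase.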